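The bonds that have to be made and broken can be read off the labelled atoms of this reaction: `C[Si](C)(C)C[n:1]1[n:8][n:3][c:9](C)[n:7]1>>C[Si](C)(C)C[N-:1][N+:7]#[C:9]C.[N:3]#[N:8]`. The step drawn here, read from left to right, is a loss of dinitrogen from a 2,5-disubstituted tetrazole to a nitrile imine.

The starting material is a single molecule with a five-membered ring, built from four nitrogen atoms and one carbon atom, and it carries no formal charges as drawn. Going round the ring, the labels run N1, N8, N3, C9, N7, and N7 is joined back to N1. Two ring atoms carry substituents. N1 holds the side chain, a methylene group joined to a silicon atom that bears three methyl groups. C9, the one ring carbon, holds a methyl group. N8, N3 and N7 are bonded only to their ring neighbours.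

Two ring bonds break, C9-N3 and N1-N8. They lie on either side of the pair N8 and N3, so that pair leaves the ring as one unit. No bond forms between atoms that were apart in the ring, and N1 and N7 stay joined. Neither the bond from C9 to its methyl carbon nor the bond from N1 to the methylene carbon changes.

One molecule gives two. N8-N3 is the triple bond of dinitrogen. The other product is an open chain: C9-N7 is a triple bond, N7 bears a formal positive charge, and N1 bears a formal negative charge.

Both barriers are electronic energies in the gas phase, counted from the reactant at its lowest located minimum, on geometries from B3LYP-D3(BJ)/def2-SVP. At B3LYP-D3(BJ)/def2-SVP this step's barrier is 45.3 kcal/mol, at B3LYP-D3(BJ)/def2-TZVP 41.7 kcal/mol: a move by -3.6 kcal/mol. In its class, 125 steps computed alike, the same change comes to -3.5 kcal/mol in the median and to between -3.8 kcal/mol and -3.2 kcal/mol in eight of ten: this step lies inside that span. What to allow for on a next step of this class computed alike: 0.3 kcal/mol around the barrier at B3LYP-D3(BJ)/def2-SVP with the class's median added, as in eight of ten or more of these steps. For this step the sum is 41.8 kcal/mol and the barrier at B3LYP-D3(BJ)/def2-TZVP 41.7 kcal/mol: 0.1 kcal/mol apart, within the allowance.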